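Let us put the two molecules on the board and see what sits on the reacting atoms. One partner is `[H]/N=C\[C:9](=[CH:4]\N)[CH3:5]`. It has a carbon-carbon double bond from C9 to C4; C4 carries an amino group, and C9 carries two things, an imine arm and the methyl group C5, one of whose hydrogens is H5. The other partner is `O[CH:7]=[CH2:2]`, a two-carbon alkene with a hydroxyl group on C7 and a bare methylene end at C2. The product is `[H]/N=C\[C:9]([CH:4](N)[CH:7](O)[CH3:2])=[CH2:5]`.

Comparing the two sides, we see what has to happen. C5-H5 breaks, and C2-H5 forms. C4-C7 forms and joins the two molecules. C9-C5 rises to a double bond, C4-C9 drops to a single bond, and C7-C2 drops to a single bond. The atoms H5, C5, C9, C4, C7 and C2 close a ring of six at the transition state.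

What would one expect from the structures alone? The forecaster reasoned that all the changes would pass through that single cyclic arrangement, so the path should run in one stage. The forecaster thought the hydroxyl group would make the two-carbon alkene a poor acceptor, and it reasoned that the amino group and the imine arm would offer no real complement to it. The barrier was therefore expected in the upper range for hydrogen-shift additions of this kind. The forecaster argued that C2 should be well suited to take up the hydrogen, so C5-H5 would change before C4-C7. The forecaster pictured the hydrogen about midway between its two carbons, and it concluded that the transition state would be central.

Now we walk the path, and two conventions come with us. For energies, unless something else is named, an energy here is an electronic energy at B3LYP-D3(BJ)/def2-SVP in the gas phase, and a barrier is counted from the complex of the two partners. For the bonds, charges are IAO charges and bond orders are Wiberg bond orders in the IAO basis.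

We begin at the reactant end and look at where H5 stands between its two carbons and how wide the gap from C4 to C7 is: at 2% of the stretch of the path in which the bonds change the electronic energy at B3LYP-D3(BJ)/def2-SVP in the gas phase is 14.8 kcal/mol above the complex of the two partners, with C2-H5 at 1.98 Å (bond order 0.05), C4-C7 at 2.58 Å (0.04), C5-H5 at 1.10 Å (0.90).

Next we ask how high the top of the path lies. The saddle point carries a barrier in electronic energy above the complex of the two partners at B3LYP-D3(BJ)/def2-SVP in the gas phase that comes to 38.9 kcal/mol. On the same geometry the second method yields a barrier in electronic energy above the complex of the two partners at ωB97M-V/def2-TZVP//B3LYP-D3(BJ)/def2-SVP in the gas phase that comes to 45.4 kcal/mol. Against that height, the blind forecast of 32.0 kcal/mol for the barrier in electronic energy above the complex of the two partners at B3LYP-D3(BJ)/def2-SVP in the gas phase lies 6.9 kcal/mol under the calculated value.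

Where on the path is that top? The blind forecast that the transition state would be central holds: judged by how far the bond changes have come, the transition state is central.

Beyond the top the thing to watch is the carbon-carbon contact, with H5 kept in view alongside it: at 76% of the stretch of the path in which the bonds change the electronic energy at B3LYP-D3(BJ)/def2-SVP in the gas phase is 21.6 kcal/mol above the complex of the two partners, with C2-H5 at 1.10 Å (bond order 0.89), C4-C7 at 2.01 Å (0.69), C5-H5 at 1.96 Å (0.06).

Does the profile show anything between the two ends besides the one summit? The blind forecast that the path would run in one stage holds: the path runs in one stage.

That leaves the sequence of the hydrogen's departure and the carbon-carbon closure: the forecast that C5-H5 would change before C4-C7 along the path has the numbers leaning in its favour: they put C5-H5 ahead, though not by enough on every measure for a firm call.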